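`FC(F)(F)[C:6]#[N+:1][O-:5].C[C:2]1=[CH:8]CCC1=O`

What does swapping the methyl group on C2 for a methoxycarbonyl group do to this cycloaddition?

Let us start with the drawings, since you can read a good deal off them. The nitrile oxide `FC(F)(F)[C:6]#[N+:1][O-:5]` carries a trifluoromethyl group on C6, and its oxygen O5 is joined to N1. The ring partner `C[C:2]1=[CH:8]CCC1=O` has its double bond between C2 and C8. C2 bears the methyl group and the ring ketone carbon, and C8 bears one hydrogen. Call this pair the methyl member. In the methoxycarbonyl member, the ring partner is `COC(=O)[C:2]1=[CH:8]CCC1=O`, with a methoxycarbonyl group on C2 in place of the methyl group. Two bonds form, C6-C8 and O5-C2. The changed group therefore sits on an atom that takes up a new bond to O5.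

What might one look for before any calculation? The forecaster reasoned that the trifluoromethyl group and the ring ketone would leave both partners short of electrons. It reasoned that the filled orbital of the dipole would feed the empty orbital of the alkene. It expected the methoxycarbonyl group to act as a second acceptor on the same alkene and to bring that empty orbital down. It expected the methyl group to push that orbital up. The forecaster concluded that the methoxycarbonyl member should have the lower barrier, and it guessed a size for the gap.

Unless something else is named, an energy here is an electronic energy at ωB97M-V/def2-TZVP on geometries from B3LYP-D3(BJ)/def2-SVP in the gas phase, and a barrier is counted from the separated molecules. The blind forecast that the methoxycarbonyl member would have the lower barrier holds: the barrier in electronic energy above the separated molecules at ωB97M-V/def2-TZVP//B3LYP-D3(BJ)/def2-SVP in the gas phase for the methyl member, 12.2 kcal/mol, is higher than that for the methoxycarbonyl member, 10.8 kcal/mol. From one member to the other, the barrier in electronic energy above the separated molecules at ωB97M-V/def2-TZVP//B3LYP-D3(BJ)/def2-SVP in the gas phase of the methoxycarbonyl member lies 1.4 kcal/mol below that of the methyl member. The blind forecast of 2.5 kcal/mol for the gap by which the methoxycarbonyl member would lie below the other, both barriers taken in electronic energy above the separated molecules at ωB97M-V/def2-TZVP//B3LYP-D3(BJ)/def2-SVP in the gas phase, came out 1.1 kcal/mol too large, which counts as a hit.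

Now look at the two transition states. Charges are IAO charges and bond orders are Wiberg bond orders in the IAO basis, at B3LYP-D3(BJ)/def2-SVP. The transition state is early in both members, and the two members are about the same in the share of its change in bond order that C6-C8 has made, the share of its change in bond order that O5-C2 has made and the charge on C6, all at the transition state. The two new bonds come next. At the transition state of the methoxycarbonyl member, C6-C8 is further along than O5-C2.

Then we turn to the charges on the atoms of the old double bond. Begin at C2, the atom that carries the change: the charge on C2 at the transition state of the methyl member, 0.00 e, is more positive than that at the transition state of the methoxycarbonyl member, -0.09 e. At the other end of that bond, the charge on C8 at the transition state of the methyl member, -0.13 e, is more negative than that at the transition state of the methoxycarbonyl member, -0.09 e. The oxygen that closes onto C2 shows -0.27 e on O5 at the transition state of the methyl member, and in the other member it shows -0.25 e on O5 at the transition state of the methoxycarbonyl member.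

Where does the step end? The products are `C[C@]12ON=C(C(F)(F)F)[C@H]1CCC2=O` and `COC(=O)[C@@]12ON=C(C(F)(F)F)[C@@H]1CCC2=O`, each with a new ring of five atoms fused to the original ring. The reaction energy in electronic energy between the separate, relaxed molecules of the two sides at ωB97M-V/def2-TZVP//B3LYP-D3(BJ)/def2-SVP in the gas phase for the methyl member, -50.5 kcal/mol, is lower than that for the methoxycarbonyl member, -48.7 kcal/mol.

One last look goes to the level behind the geometries. The barrier in electronic energy above the separated molecules at B3LYP-D3(BJ)/def2-SVP in the gas phase for the methyl member, 6.2 kcal/mol, is higher than that for the methoxycarbonyl member, 4.8 kcal/mol.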